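On seeing `C1CC1[N+:8](=[CH2:1])[O-:3].CO/[CH:4]=[CH:5]/C>>CO[C@H:4]1[CH2:1][N:8](C2CC2)[O:3][C@@H:5]1C`, the forecaster reasoned that the electronic pairing of the two reacting ends would settle where the barrier lands. The step drawn here, read from left to right, is a 1,3-dipolar cycloaddition of a nitrone to an alkene. Partner A is `[CH2:1]=[N+:8]([O-:3])C1CC1`, which bears C1, O3 and N8, and partner B is `C/[CH:5]=[CH:4]/OC`, which bears C4 and C5. In the drawing, N8 joins C1 and O3 and also bears the cyclopropyl group, while C4 carries the methoxy group and C5 the methyl group. The C1-C4 and O3-C5 bonds form, C1-N8 drops to a single bond, and C4-C5 drops to a single bond. The product is a five-membered ring made of C1, N8, O3, C5 and C4.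

The forecaster reasoned that C5 should be the nucleophilic carbon of the alkene and that C4 should turn positive as the alkene polarizes. To the forecaster, C1 should be the electrophilic end of the dipole and O3 its nucleophilic end. The best match would then pair C1 with C5 and O3 with C4. The drawn step was thought to run against the charge flow at both ends. That mismatch should raise the barrier, and it should also bring the two forming bonds closer in length. O3-C5 should still stay the longer of the two, since carbon-oxygen bond formation at a methyl-bearing carbon should lag. Both forming bonds would remain long against their final lengths, and the transition state should therefore sit early.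

Unless the sentence names something else, read every energy as free energy (harmonic, 1 M) at M06-2X/def2-TZVP on geometries from B3LYP-D3(BJ)/def2-SVP in the gas phase and every barrier as measured from the separated molecules. The path runs in one stage. Among the frontier orbitals of the two partners, the gap from the HOMO of partner B to the LUMO of partner A at B3LYP-D3(BJ)/def2-SVP, 5.1 eV, is smaller than the gap from the HOMO of partner A to the LUMO of partner B at B3LYP-D3(BJ)/def2-SVP, 7.0 eV. Turning to what the approach costs, the electronic distortion energy of partner A at B3LYP-D3(BJ)/def2-SVP in the gas phase, 14.7 kcal/mol, and that of partner B, 14.9 kcal/mol, are about the same. Against these costs stands an electronic interaction energy of -17.2 kcal/mol between the two distorted partners at the transition state at B3LYP-D3(BJ)/def2-SVP in the gas phase. The 14.7 kcal/mol of electronic energy to distort partner A, the 14.9 kcal/mol of electronic energy to distort partner B and the electronic interaction energy of -17.2 kcal/mol between them add up to the barrier of 12.4 kcal/mol in electronic energy above the separated molecules at B3LYP-D3(BJ)/def2-SVP in the gas phase. The climb that decides the step in the calculation is a 29.6 kcal/mol barrier at M06-2X/def2-TZVP//B3LYP-D3(BJ)/def2-SVP in the gas phase, in free energy (harmonic, 1 M), above the separated molecules. The blind forecast of 29.0 kcal/mol for the barrier in free energy (harmonic, 1 M) above the separated molecules at M06-2X/def2-TZVP//B3LYP-D3(BJ)/def2-SVP in the gas phase came out 0.6 kcal/mol too low, which counts as a hit. The step as a whole comes with a reaction energy of -16.7 kcal/mol at M06-2X/def2-TZVP//B3LYP-D3(BJ)/def2-SVP in the gas phase, in free energy (harmonic, 1 M), between the separate, relaxed molecules of the two sides.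

The geometry of the saddle point comes next. The optimised structure has a C1-C4 distance of 2.07 Å at the transition state, and the forecast of 2.20 Å for C1-C4 came out 0.13 Å too long, which counts as a hit. At the oxygen end of the dipole stands an O3-C5 distance of 2.19 Å; the forecast of 2.30 Å for O3-C5 came out 0.11 Å too long, which counts as a hit. The closed ring ends with a C1-C4 distance of 1.53 Å at the product end of the path and an O3-C5 distance of 1.45 Å.

How far the bonds have come is a matter of bond orders. Charges are IAO charges and bond orders are Wiberg bond orders in the IAO basis, at B3LYP-D3(BJ)/def2-SVP. The bond order of C1-C4 at the transition state, 0.44, is larger than that of O3-C5, 0.32. The bonds carried over from the reactants show a bond order of 1.33 for C1-N8 at the transition state, a bond order of 1.46 for C4-C5 and a bond order of 1.22 for N8-O3. C1-C4 has covered 45% of the way to its product bond order, and O3-C5 has covered 34% of the way to its product bond order. The two forming bonds have made 39% of their change in bond order on average. The blind forecast that the transition state would be early holds: the saddle point is early.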